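In `O=[C:7]1[CH:4]=[CH:8][C@@:2]1(F)c1ccco1>>O=[C:7]=[CH:4]/[CH:8]=[C:2](/F)c1ccco1`, the one bond that has to break is C7-C2, and the bonds that change their order are C7-C4, C8-C2 and C4-C8. As drawn, from left to right, this step is an electrocyclic ring opening of a cyclobutenone to a vinylketene.

The reactant is a four-membered carbocycle whose ring runs from C7 through C4, C8 and C2 and back to C7. C7 is the carbonyl carbon: it bears the exocyclic oxygen through a double bond and is singly bonded to both of its ring neighbours, C4 and C2. C4 and C8 are the two alkene carbons of the ring, joined by a double bond, and each carries one hydrogen. C2 is the saturated ring carbon and the stereocentre of the molecule. It stands between C7 and C8 and carries the two substituents, a fluorine atom and a furan ring, the furan being attached through the carbon next to its ring oxygen. The carbonyl carbon and the fluorine-bearing carbon are neighbours in the ring, and the bond between them is the one that is lost. All bonds of the furan ring are drawn alike on both sides of the arrow.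

C7-C2 breaks, and the four-membered ring opens to a chain. C7-C4 rises to a double bond, so C7 is now the central carbon of a ketene unit, doubly bonded to both the oxygen and C4. C4-C8 drops to a single bond, and C8-C2 rises to a double bond. C2 is now an alkene carbon bearing the fluorine and the furan ring, and its stereocentre is gone; as drawn, the fluorine stands trans to C4 across C8-C2.

Barriers from the minimum at the reactant end of the path, in electronic energy, in the gas phase, on geometries optimised at B3LYP-D3(BJ)/def2-SVP. 24.8 kcal/mol at M06-2X/def2-TZVP, 26.1 kcal/mol at ωB97M-V/def2-TZVP: this step's barrier moves by +1.3 kcal/mol between the two. Eight of ten of the 91 steps of its class computed alike show a move between +0.6 kcal/mol and +1.5 kcal/mol, with a median of +0.9 kcal/mol: this step lies inside that span. In eight of ten or more of these steps the class's median, added to the barrier at M06-2X/def2-TZVP, gave the barrier at ωB97M-V/def2-TZVP to within 0.6 kcal/mol: on a next step of the class computed alike allow for that much. This step's own sum, 25.7 kcal/mol, misses its barrier at ωB97M-V/def2-TZVP by 0.4 kcal/mol: within the allowance.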